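`C=C[C:1]#[N+:6][O-:7].CO/[CH:5]=[CH:8]/C=O>>C=C[C:1]1=[N:6][O:7][C@@H:5](OC)[C@@H:8]1C=O`

`C=C[C:1]#[N+:6][O-:7].O=C/[CH:8]=[CH:5]/C(F)(F)F>>C=C[C:1]1=[N:6][O:7][C@H:5](C(F)(F)F)[C@H:8]1C=O`

As drawn, from left to right, either reaction is a 1,3-dipolar cycloaddition of a nitrile oxide to an alkene.

In both reactions the same nitrile oxide takes part: C1 is triply bonded to N6, N6 carries a positive formal charge and is bonded to O7, O7 carries a negative formal charge, and a vinyl group sits on C1. In both, the partner is an aldehyde with a carbon-carbon double bond, C8-C5, and C8 bears the formyl group. Two new bonds form in the same step, C1-C8 and O7-C5, and no drawn bond breaks. C8-C5 drops to a single bond, and C1-N6 is drawn as a double bond in the products. The one group that differs stands on C5: in the methoxy member C5 carries a methoxy group, attached through its oxygen, and in the trifluoromethyl member it carries a trifluoromethyl group, attached through its carbon. Across C8-C5 this group and the formyl group stand trans. The changed group therefore sits directly on a reacting atom, the carbon end of the new bond O7-C5. Each product is a ring of five atoms, C1, N6, O7, C5 and C8, an isoxazoline that keeps the vinyl group on C1 and the formyl group on C8.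

A gap is called only where it is larger than 1.0 kcal/mol; both members' barriers are counted from the separated molecules; all barriers here come from one level, B3LYP-D3(BJ)/def2-SVP, in the gas phase; both kinds of energy are computed on one set of geometries, optimised at B3LYP-D3(BJ)/def2-SVP, with the harmonic frequencies from there; a free energy here means 298.15 K and an ideal gas at 1 atm for every molecule; the free energy, unlike the electronic energy, counts that two separate molecules give up free motion to reach one saddle point.

In electronic energy the barrier is 7.5 kcal/mol for the methoxy member and 4.8 kcal/mol for the trifluoromethyl member: the two lie 2.7 kcal/mol apart, and the trifluoromethyl member has the lower barrier.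

For the methoxy member the barrier in free energy is 20.5 kcal/mol, for the trifluoromethyl member it is 18.9 kcal/mol, a gap of 1.6 kcal/mol with the trifluoromethyl member as the lower.

Going from electronic energy to free energy, the barrier of the methoxy member moves by +13.0 kcal/mol, that of the trifluoromethyl member by +14.1 kcal/mol; the gap between the two, counted as the trifluoromethyl member's barrier less the methoxy member's, changes from -2.7 kcal/mol to -1.6 kcal/mol, by 1.1 kcal/mol.

Among 781 counted pairs that 884 reactions of the class form, the same change of the kind of energy moves a barrier by 13.0 kcal/mol in the median and a pair's gap by 0.4 kcal/mol, sizes without sign; eight of ten gaps move by 0.8 kcal/mol or less; where the gap is called in electronic energy, in 445 pairs, the order holds in free energy in 367, turns in none and is too close to call in 78; this pair is among those counted.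

If a further pair of this class is in question, the gap in electronic energy stands for the gap in free energy, give or take 0.8 kcal/mol in eight cases of ten; against a gap's 0.4 kcal/mol, a barrier's own median move is 13.0 kcal/mol: twice as much or more; these numbers are on the change of the kind of energy alone, not on how true the harmonic treatment is.

This pair's gap moves by 1.1 kcal/mol, beyond the allowance of 0.8 kcal/mol; the pair's order holds: the trifluoromethyl member has the lower barrier in electronic energy and in free energy.

How often such an estimate holds was counted on some computed cases of the class; for further cases it may hold less often.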